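A: Start at the reactant end, with every bond still as drawn. The reactant `CC1O[NH:5][C:4]1(N)[O:9][C:8](C)=O` holds a ring of four atoms: an oxygen, N5, C4 and the carbon that bears a methyl group. C4 also carries an amino group and, through O9, an acetyl group whose carbonyl carbon is C8.

B: And the product?

A: It is `CC(O[NH:5][C:8](C)=O)[C:4](N)=[O:9]`, an open chain. The acetyl group now sits on N5, and C4 has become the carbon of a primary amide.

B: Then list the bonds.

A: N5-C8 forms. C8-O9 breaks. N5-C4 breaks, which opens the ring. C4-O9, drawn single in the reactant, rises to a double bond.

B: The reacting atoms are N5, C4, O9 and C8, so the transition state is itself a ring of four atoms. What do we want to know?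

A: Where on the path does the transition state lie? How high is it? Is there one stage or are there several? And where do the three bonds stand at chosen points?

B: Conventions, then.

A: For the bonds, charges are IAO charges and bond orders are Wiberg bond orders in the IAO basis. For the energies, what follows is electronic energy at B3LYP-D3(BJ)/def2-SVP in the gas phase wherever nothing else is named, with each barrier counted from the minimum at the reactant end of the path.

B: Take the number of stages.

A: The calculation gives a plain answer: the path has a single stage.

B: Then pick a point in the middle of the stretch and look at the acetyl carbon, held between O9 and N5, and at the ring bond from N5 to C4.

A: According to the calculation, at 50% of the stretch of the path in which the bonds change the electronic energy at B3LYP-D3(BJ)/def2-SVP in the gas phase is 25.8 kcal/mol above the minimum at the reactant end of the path, with N5-C8 at 1.84 Å (bond order 0.44), C8-O9 at 1.64 Å (0.60), N5-C4 at 1.63 Å (0.72).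

B: Where is the top from there?

A: In the calculation the transition state lies at 55% of the stretch of the path in which the bonds change. As a description of its character, judged by how far the bond changes have come, the transition state is central.

B: How high is it?

A: The calculation gives a barrier of 27.0 kcal/mol in electronic energy above the minimum at the reactant end of the path at B3LYP-D3(BJ)/def2-SVP in the gas phase. On the same geometry the second level gives a barrier of 29.9 kcal/mol in electronic energy above the minimum at the reactant end of the path at ωB97M-V/def2-TZVP//B3LYP-D3(BJ)/def2-SVP in the gas phase.

B: Can we say where each bond reaches its midpoint?

A: The calculation places them one by one: C8-O9 is half changed at 55% of the stretch of the path in which the bonds change, N5-C8 is half changed at 58% of that stretch, and N5-C4 is half changed at 61% of that stretch.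

B: Now go to the product end. What is there to look at?

A: The distance from N5 to its new acetyl carbon, and the two gaps where O9 has let go of C8 and N5 has let go of C4. The calculation finds that at 100% of the stretch of the path in which the bonds change the electronic energy at B3LYP-D3(BJ)/def2-SVP in the gas phase is -16.8 kcal/mol above the minimum at the reactant end of the path, with N5-C8 at 1.43 Å (bond order 1.04), C8-O9 at 2.46 Å (0.02), N5-C4 at 2.39 Å (0.02).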